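A: `[H]/N=[C:3](/[NH2:10])[CH:11](C)[C:1]#N>>C[CH:11]=[C:3]=N.N#[C:1][NH2:10]` and `CO[CH2:2][CH2:12][NH:9]C=O>>O=C[NH+:9]=[CH-:12].CO[CH3:2]`. How far apart do the barriers of the first reaction, an amidine shedding cyanamide, and of the second reaction, a formamide shedding dimethyl ether, lie in electronic energy and in free energy, and which of the two is the higher?

B: Start with the groups on C11 of the amidine.

A: The first reaction starts from one molecule, `[H]/N=[C:3](/[NH2:10])[CH:11](C)[C:1]#N`. C11 is a carbon with four different partners: a hydrogen, a methyl group, the cyano carbon C1 and the amidine carbon C3. C3 holds an imine nitrogen with one hydrogen by a double bond and the amino nitrogen N10 by a single bond.

B: Name the bonds that change around N10.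

A: N10 leaves C3 and ends on the cyano carbon. C3-N10 breaks, C11-C1 breaks, and N10-C1 forms. C11-C3 rises to a double bond. The reacting atoms C1, C11, C3 and N10 form a ring of four at the saddle point.

B: The hydrogens of N10 stay where they are, then.

A: They do. Both hydrogens of the amino group travel with their nitrogen, and the hydrogen on C11 stays on C11. Counted off the drawing, the reactant has seven bonds to hydrogen: one on the imine nitrogen, two on N10, one on C11 and three in the methyl group. The two products hold the same seven. The triple bond of the cyano group, the imine double bond and the methyl group are drawn alike on both sides of the arrow.

B: Describe what becomes of the cyano group.

A: It ends in `N#[C:1][NH2:10]`, cyanamide, where C1 carries its old triple bond to nitrogen and the amino group that came over. The other fragment is `C[CH:11]=[C:3]=N`, a chain of methyl, C11, C3 and nitrogen in which C3 holds two double bonds, one to C11 and one to the imine nitrogen. That cumulated pair was absent at the start.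

B: Now the chain between the ether oxygen and N9.

A: The second reaction also starts from one molecule, `CO[CH2:2][CH2:12][NH:9]C=O`. A methoxy group sits on the methylene carbon C2, C2 is bonded to the methylene carbon C12, and C12 is bonded to N9. N9 is the nitrogen of a formamide group and bears one hydrogen and the formyl carbon. H12 is one of the two hydrogens on C12.

B: H12 is the atom to watch.

A: H12 goes from C12 to the neighbouring carbon C2. C12-H12 breaks, C2-C12 breaks, and C2-H12 forms. C12-N9 rises to a double bond. C2, C12 and H12 make a ring of three at the saddle point, and the bond from C12 to N9 lies outside it. The methoxy oxygen keeps both its carbons, and the formyl group stays on N9.

B: Count the bonds to hydrogen from the methoxy group to the formyl group.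

A: Three in the methyl of the methoxy group, two on C2, two on C12, one on N9 and one on the formyl carbon: nine in the reactant. In the products C2 has become a methyl carbon of `CO[CH3:2]`, dimethyl ether. What remains is `O=C[NH+:9]=[CH-:12]`, drawn with a negative formal charge on C12, which keeps one hydrogen, and a positive one on N9.

B: Put the move of the amino group beside the move of the hydrogen.

A: In each drawing a carbon-carbon single bond of the chain is cut, one fragment takes an atom or a group from the other, and the fragment that gave it up gets a new double bond. The products of the first reaction are drawn without formal charges, one product of the second reaction with two. The functional groups differ too: cyano and amidine in the first reaction, ether and formamide in the second reaction. The ring of reacting atoms has four members in the first reaction and three in the second reaction. The travelling group is an amino nitrogen with its two hydrogens in the first reaction and a bare hydrogen atom in the second reaction. By the atoms involved, in the second reaction a hydrogen is among the atoms whose bonds form or break, in the first reaction none is; both start from one molecule and end as more than one. All barriers here stand at ωB97M-V/def2-TZVP on geometries from B3LYP-D3(BJ)/def2-SVP in the gas phase; each barrier is counted from the minimum at the reactant end of the path. Temperature 298.15 K; zero-point and thermal terms from a frequency calculation at B3LYP-D3(BJ)/def2-SVP. The first reaction's barrier in kcal/mol: electronic energy 96.5; with zero-point energy 94.5; enthalpy 94.2; free energy (harmonic, 1 atm) 95.0; free energy (low modes after Grimme, 1 M) 94.8. The barrier of the second reaction, kind by kind, in kcal/mol: 97.0 (electronic energy), 93.2 (with zero-point energy), 93.2 (enthalpy), 93.6 (free energy, harmonic, 1 atm), 93.3 (free energy, low modes after Grimme, 1 M). A move of the standard state from 1 atm to 1 M changes neither free-energy barrier: one species goes in and one saddle point comes out in each reaction. What is left of the last step once the standard state is set aside, -0.2 in the first reaction and -0.3 kcal/mol in the second, is the low modes' treatment after Grimme.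

B: Back to the amidine that sheds cyanamide and the formamide that sheds dimethyl ether.

A: For the amidine and the formamide, the two barriers, within 1.0 kcal/mol of each other in electronic energy, lie 1.5 kcal/mol apart in free energy (low modes after Grimme, 1 M), the first reaction's the higher. The amidine's ring of four holds carbon and nitrogen alone, and among the 2,894 reactions from one molecule with no hydrogen among the atoms whose bonds form or break, whose changing bonds close a ring of four, the zero-point step has a median of -1.9 and its first and last tenth at -3.3 and -0.8 kcal/mol: the first reaction's, -2.0 kcal/mol, lies between these two tenths.

B: H12 goes from carbon C12 to carbon C2, and the second reaction's zero-point step, -3.8 kcal/mol, lies between the first and the last tenth of the 830 reactions from one molecule, where a hydrogen goes from carbon to carbon: median -3.7, first and last tenth -5.2 and -2.7 kcal/mol.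

A: Putting the amino transfer beside the hydrogen transfer, with zero-point energy the second reaction's barrier changes by -3.8 and the first reaction's by -2.0 kcal/mol: the lower step, by 1.8 kcal/mol, is the second reaction's. Bonds to hydrogen were counted off both drawings, and the first reaction has seven modes above 2,500 cm-1 in the reactant and seven at the saddle point; the second has nine and eight; in both the first count equals the number of bonds to hydrogen atoms; C12-H12, the one bond to hydrogen that breaks in the second reaction, stands beside one such mode that is missing at its saddle point; the first reaction has no bond to hydrogen that breaks and keeps every such mode. Dividing each molecule's motions into the hydrogen stretches and the rest, of the two zero-point steps the modes above 2,500 cm-1 give -0.8 in the first reaction and -4.3 kcal/mol in the second, 3.5 kcal/mol apart, the lower in the second reaction; all other modes together give -1.2 in the first and +0.5 kcal/mol in the second.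

B: For amidine and formamide side by side, in this pair, as in 78 of 100 of its kind, the lower zero-point step is that of the reaction with a hydrogen among the atoms whose bonds form or break.

A: The modes above 2,500 cm-1 are the stretches of the bonds to hydrogen; in the second reaction the hydrogen whose bond breaks has no such stretch at the saddle point, and that stretch's zero-point energy comes off the barrier.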